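`CC(C)[C:7]#[N+:9][N-:8][C:3](C)=[C:1](C)[CH3:10]`

Reading the drawing: C7 carries an isopropyl group, C1 carries two methyl groups, one of them C10, the carbon that holds H10, and C3, bonded to C1, carries a methyl group of its own and N8: `CC(C)[C:7]#[N+:9][N-:8][C:3](C)=[C:1](C)[CH3:10]>>CC(C)/[CH:7]=[N:9]/[N:8]=[C:3](/C)[C:1](C)=[CH2:10]`.

The step drawn here, read from left to right, is a [1,6] shift of hydrogen from a methyl group, cis to the dipole on the far carbon of the vinyl group, to the nitrile carbon of an N-vinyl nitrile imine, giving an azine. This shift is one of two rival steps of this nitrile imine, and this calculation does not show it to beat the other, ring closure to a 4H-pyrazole.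

The left side, `C[C:1]([CH3:10])=[C:3](C)[N-:8][N+:9]#[C:7]C(C)C`, is the nitrile imine, neutral overall with two formal charges: plus on N9, minus on N8. C7 is triply bonded to N9, N9 is singly bonded to N8, N8 is singly bonded to C3, and C3 is doubly bonded to C1. The right side, `[CH2:10]=[C:1](C)/[C:3](C)=[N:8]\[N:9]=[CH:7]\C(C)C`, is the azine, with formal charges nowhere. H10 leaves C10 and passes to C7: the H10-C7 bond is new on the product side, and the H10-C10 bond is gone. C10 starts with three hydrogens, H10 among them, and ends with two, as a methylene end. C7 starts with none and ends with the former H10 as its one hydrogen, beside the isopropyl group and N9. C10-C1 rises to a double bond. C1-C3 drops to a single bond. C3-N8 rises to a double bond. N9-C7 is triple on the left and double on the right.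

The geometries come from B3LYP-D3(BJ)/def2-SVP and stay the same at both levels; the comparison is of electronic energies in the gas phase; by reaction energy is meant the difference between the reactant and the product, each at its lowest located minimum. At M06-2X/def2-TZVP this step's reaction energy is -24.1 kcal/mol; at ωB97M-V/def2-TZVP it is -27.9 kcal/mol: the reaction energy shifts by -3.8 kcal/mol. In this class, with 99 steps counted, the shift has its median at -3.7 kcal/mol; -5.1 kcal/mol to -2.9 kcal/mol holds eight of ten; among those counted, this step lies inside that span. With a further step of this class in hand, its reaction energy at M06-2X/def2-TZVP less 3.7 kcal/mol stands for the one at ωB97M-V/def2-TZVP, with a margin of 1.4 kcal/mol (how far that span reaches from its median); what the margin covers is the shift's spread among the counted steps, not the error of either level. Worked on this step, -24.1 kcal/mol less 3.7 kcal/mol makes -27.8 kcal/mol; the calculation at ωB97M-V/def2-TZVP has -27.9 kcal/mol, 0.1 kcal/mol away, inside the margin; the rule aside, 3.8 kcal/mol separates the value at M06-2X/def2-TZVP from the value at ωB97M-V/def2-TZVP.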